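In `C[C@:1](N)([C:6](=O)O)[NH:2][NH2:9]>>[H]/[N:2]=[C:1](/C)N.O=[C:6](O)[NH2:9]`, the reacting carbon C1 is a stereocentre that carries a methyl group and an amino group beside two further atoms, the carboxylic acid carbon C6 and the hydrazine nitrogen N2. The steps of one class all share one pattern of changing bonds between the same elements; in this step a carbon-nitrogen bond forms, a carbon-carbon bond breaks, a nitrogen-nitrogen bond breaks and a carbon-nitrogen single bond becomes a double bond; the members are steps that start from one molecule, taken from a public data set and computed anew. Membership goes by the changing bonds and by which of them share an atom, not by what else the molecule bears; the largest member has 9 non-hydrogen atoms. The reactant is an amino acid with a hydrazinyl group on its alpha carbon C1. That group joins N2, which bears one hydrogen, to the terminal nitrogen N9, which bears two. C6 bears the carbonyl oxygen and the hydroxyl group of the acid. In the step, C6-N9 forms, C1-C6 breaks and N2-N9 breaks, and C1-N2 rises to a double bond. At the saddle point the reacting atoms C1, N2, N9 and C6 form a ring of four atoms. The products are two molecules. In the amidine `[H]/[N:2]=[C:1](/C)N`, C1 bears the methyl group, the amino group and the double bond to N2, and N2 bears one hydrogen. In carbamic acid `[NH2:9][C:6](=O)O`, C6 bears N9 as its amino group beside the carbonyl oxygen and the hydroxyl group. The two barriers told here count from the minimum at the reactant end of the path; in this class one molecule passes through the saddle point; all at B3LYP-D3(BJ)/def2-SVP in the gas phase, the geometries and harmonic frequencies too. The energy that vibrations keep at absolute zero, the zero-point energy, differs between starting point and saddle point: that difference is added to the electronic barrier. -3.0 kcal/mol: that is the correction of this step, whose barrier is 66.9 kcal/mol in electronic energy and 63.9 kcal/mol with zero-point energy. 55 steps of the class are counted: their median correction is -3.0 kcal/mol, and four of five run from -3.9 kcal/mol to -1.9 kcal/mol; this step's correction lies inside that range. For a further step of the class: its electronic barrier less 3.0 kcal/mol, margin 1.1 kcal/mol: enough in at least four of five counted steps. Here: 63.9 kcal/mol with the median correction, 63.9 kcal/mol by the calculation: 0.0 kcal/mol apart, inside the margin.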